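I begin with the reactant, `C=[C:5]([N:9](C)N)[CH:7](O)[C:4]#N`. C5 is the inner carbon of a terminal alkene. It carries N9 and C7. N9 bears a methyl group and an amino group. C7 bears a hydroxyl group, one hydrogen and the cyano carbon C4. The products are `C=[C:5]=[CH:7]O` and `C[N:9](N)[C:4]#N`.

Now the bonds. N9-C4 forms. C7-C4 breaks. N9-C5 breaks. C7-C5 rises to a double bond, which makes the allene. The four reacting atoms C4, C7, C5 and N9 form a ring of four atoms at the transition state.

What would one expect from the drawings alone? The forecaster reasoned that two single bonds are given up for one new single bond and one cumulene pi bond. It reasoned that a four-centre arrangement gives poor overlap, so the barrier should be very high. The forecaster thought the cyano carbon could take up the nitrogen lone pair through its pi system. It thought the hydroxyl group and the amino group would help somewhat, while the lost enamine conjugation would cost. The forecaster pictured the cyano carbon bridging C7 and N9. It expected C7-C4 to be stretched well beyond a single bond. The forecaster argued that N9 could not bind C4 properly while partly bound to C5, so N9-C4 should remain long. It concluded that C7-C4 would be further along than N9-C4.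

The RGD1 data set gives the saddle point and the energies: electronic energies at B3LYP-D3/TZVP in the gas phase, each side as the set optimised it, each molecule on its own. Ours, on the set's geometries, are the bond orders (Wiberg, IAO basis) and the IAO charges, at B3LYP-D3(BJ)/def2-SVP. The set assigned the saddle point to this reaction with a trained classifier, and it reports no path followed from it at a DFT level.

I look at the geometry of the ring. The optimised saddle point has 1.49 Å for N9-C4 and 1.73 Å for C7-C4 and 2.17 Å for N9-C5 at the transition state. On the new bond: the forecast of 1.90 Å for N9-C4 came out 0.41 Å too long. For the cyano carbon's old bond, the forecast of 2.20 Å for C7-C4 came out 0.47 Å too long.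

How far has each bond come? I take the nitrogen's old bond as well: N9-C5 has made 69% of its change in bond order. The forecast that C7-C4 would be further along than N9-C4 at the transition state does not hold: at the transition state, C7-C4 is less advanced than N9-C4; by the shares of their change, 72% for N9-C4 and 39% for C7-C4. The bond orders speak to the two breaking bonds: the bond order of C7-C4 at the transition state, 0.62, is larger than that of N9-C5, 0.32. The allene bond appears as C7-C5 with a bond order of 1.23 at the transition state. Averaging comes next: on average the three forming and breaking bonds stand at 60% of their change in bond order. The saddle point is late.

Now the energies. The calculation finds a barrier of 77.2 kcal/mol above the reactant. The blind forecast of 85.0 kcal/mol for the barrier came out 7.8 kcal/mol too high. Comparing the two sides yields a 34.8 kcal/mol reaction energy. For the way back I note a reverse barrier of 42.4 kcal/mol above the separate products.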